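`C[C:4]([O:2][C@H:6](c1ccc(Cl)cc1)[CH:5]=[CH2:9])=[CH2:3]`

C6 carries an aryl ring with a para chlorine and is bonded to O2; beside it, C5 is double-bonded to the methylene end C9. Across O2, C4 carries a methyl group and is double-bonded to the methylene end C3.

The step as drawn is `C[C:4]([O:2][C@H:6](c1ccc(Cl)cc1)[CH:5]=[CH2:9])=[CH2:3]>>C[C:4](=[O:2])[CH2:3][CH2:9]/[CH:5]=[CH:6]\c1ccc(Cl)cc1`.

The step drawn here, read from left to right, is a Claisen-type [3,3]-sigmatropic rearrangement of an allyl vinyl or allyl aryl ether, sulfide or amine.

C3-C9 forms and O2-C6 breaks. C4-O2 rises to a double bond, as does C6-C5, while C3-C4 and C5-C9 each drop to a single bond. At the transition state the reacting atoms form a ring of six atoms, in a chair.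

How high should the barrier be, and how much energy should the step release? The forecaster reasoned that the methyl group on C4 would favour the developing carbonyl and lower the barrier slightly. The forecaster judged the aryl ring on C6 to matter more. That ring should spread the partial positive or radical character that C6 acquires and lower the barrier meaningfully. The forecaster expected the exchange of a carbon-oxygen single bond and a carbon-carbon double bond for a carbonyl double bond and a carbon-carbon single bond to release energy. Conjugation of the new C5-C6 double bond with the aryl ring should add to this. The cis geometry of that double bond should cost a little.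

What does the calculation say of the climb? In what follows, energies are given in electronic energy at ωB97M-V/def2-TZVP//B3LYP-D3(BJ)/def2-SVP in the gas phase and a barrier is counted from the reactant at its lowest located minimum, unless something else is named. The calculation gives a 32.1 kcal/mol barrier at ωB97M-V/def2-TZVP//B3LYP-D3(BJ)/def2-SVP in the gas phase, in electronic energy, above the reactant at its lowest located minimum. On that height, the blind forecast of 27.0 kcal/mol for the barrier in electronic energy above the reactant at its lowest located minimum at ωB97M-V/def2-TZVP//B3LYP-D3(BJ)/def2-SVP in the gas phase turned out 5.1 kcal/mol too low.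

Does the kind of energy change the figure? The first correction gives a 31.1 kcal/mol barrier at ωB97M-V/def2-TZVP//B3LYP-D3(BJ)/def2-SVP in the gas phase, in electronic energy with zero-point energy, above the reactant at its lowest located minimum. The enthalpy stage brings a 30.7 kcal/mol barrier at ωB97M-V/def2-TZVP//B3LYP-D3(BJ)/def2-SVP in the gas phase, in enthalpy, above the reactant at its lowest located minimum. The free energy of activation is the difference in Gibbs free energy between the transition state and the reactant, the quantity that sets the rate. The harmonic treatment yields a 32.4 kcal/mol barrier at ωB97M-V/def2-TZVP//B3LYP-D3(BJ)/def2-SVP in the gas phase, in free energy (harmonic, 1 atm), above the reactant at its lowest located minimum. Changing the standard state gives a 32.4 kcal/mol barrier at ωB97M-V/def2-TZVP//B3LYP-D3(BJ)/def2-SVP in the gas phase, in free energy (harmonic, 1 M), above the reactant at its lowest located minimum. Grimme's treatment of the low modes gives a 31.8 kcal/mol barrier at ωB97M-V/def2-TZVP//B3LYP-D3(BJ)/def2-SVP in the gas phase, in free energy (low modes after Grimme, 1 atm), above the reactant at its lowest located minimum. Its partner at the other standard state is a 31.8 kcal/mol barrier at ωB97M-V/def2-TZVP//B3LYP-D3(BJ)/def2-SVP in the gas phase, in free energy (low modes after Grimme, 1 M), above the reactant at its lowest located minimum.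

Does the functional change it? Here one set of structures, the saddle point and the minima on both sides as optimised at B3LYP-D3(BJ)/def2-SVP, gives a barrier in electronic energy above the reactant at its lowest located minimum in the gas phase of 25.2 kcal/mol at B3LYP-D3(BJ)/def2-SVP, 28.5 kcal/mol at PBE0-D3(BJ)/def2-SVP, 32.5 kcal/mol at ωB97X-D/def2-SVP, 31.5 kcal/mol at ωB97X-D/def2-TZVP and 32.1 kcal/mol at ωB97M-V/def2-TZVP. Taken one at a time, in electronic energy in the gas phase, the change from B3LYP-D3(BJ)/def2-SVP to PBE0-D3(BJ)/def2-SVP//B3LYP-D3(BJ)/def2-SVP raises the barrier, counted from the reactant at its lowest located minimum, by 3.3 kcal/mol. Next, in electronic energy in the gas phase, the change from B3LYP-D3(BJ)/def2-SVP to ωB97X-D/def2-SVP//B3LYP-D3(BJ)/def2-SVP raises the barrier, counted from the reactant at its lowest located minimum, by 7.3 kcal/mol. Finally, in electronic energy in the gas phase, the change from B3LYP-D3(BJ)/def2-SVP to ωB97X-D/def2-TZVP//B3LYP-D3(BJ)/def2-SVP raises the barrier, counted from the reactant at its lowest located minimum, by 6.3 kcal/mol.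

And a continuum medium? Going from the gas phase to a conductor-like polarizable continuum model of toluene at B3LYP-D3(BJ)/def2-SVP, in electronic energy, moves the barrier, counted from the reactant at its lowest located minimum, by 0.3 kcal/mol: the two values count as about the same, and going from the gas phase to the SMD (solvation model based on density) continuum model of toluene at B3LYP-D3(BJ)/def2-SVP, in electronic energy, moves the barrier, counted from the reactant at its lowest located minimum, by 0.7 kcal/mol: the two values count as about the same. For the second solvent, going from the gas phase to a conductor-like polarizable continuum model of acetonitrile at B3LYP-D3(BJ)/def2-SVP, in electronic energy, moves the barrier, counted from the reactant at its lowest located minimum, by 0.5 kcal/mol: the two values count as about the same, and going from the gas phase to the SMD (solvation model based on density) continuum model of acetonitrile at B3LYP-D3(BJ)/def2-SVP, in electronic energy, moves the barrier, counted from the reactant at its lowest located minimum, by 0.5 kcal/mol: the two values count as about the same.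

Where does the step lead? The path closes with a reaction energy of -28.3 kcal/mol at ωB97M-V/def2-TZVP//B3LYP-D3(BJ)/def2-SVP in the gas phase, in electronic energy, between the minima at the two ends of the path. Its counterpart is a reaction energy of -28.2 kcal/mol at B3LYP-D3(BJ)/def2-SVP in the gas phase, in electronic energy, between the minima at the two ends of the path. A third figure is a reaction energy of -20.4 kcal/mol at ωB97M-V/def2-TZVP//B3LYP-D3(BJ)/def2-SVP in the gas phase, in electronic energy, between the reactant and the product, each at its lowest located minimum. The blind forecast of -21.0 kcal/mol for the reaction energy in electronic energy between the reactant and the product, each at its lowest located minimum at ωB97M-V/def2-TZVP//B3LYP-D3(BJ)/def2-SVP in the gas phase turned out 0.6 kcal/mol too low, which counts as a hit.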